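The question: how high is the barrier of the step `CS(=O)(=O)[N:5]=[N+:6]=[N-:9].CNC(=O)[CH:1]=[CH2:2]>>CNC(=O)[C@H:1]1[N:5](S(C)(=O)=O)[N:6]=[N:9][CH2:2]1`, and which of its several correct values is meant when somebody says "the barrier"?

Two bonds have to be made: N5-C1 forms at one end of the azide chain, and N9-C2 forms at the other. No bond breaks outright in the drawing. C1-C2 drops to a single bond, and N5-N6 drops to a single bond. C1 carries the methylamide group and N5 carries the methylsulfonyl group, and both stay in place. C1, N5, N6, N9 and C2 close a five-membered ring. As drawn, from left to right, this step is a 1,3-dipolar cycloaddition of an azide to an alkene.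

What is open can be put as questions. How high is the saddle point above the two separate molecules? How far does that figure move as each term joins the electronic energy? Where does the step end?

Unless something else is named, barriers are counted from the separated molecules and given in electronic energy, in the gas phase, at ωB97M-V/def2-TZVP//B3LYP-D3(BJ)/def2-SVP. The calculation gives a barrier of 14.3 kcal/mol at ωB97M-V/def2-TZVP//B3LYP-D3(BJ)/def2-SVP in the gas phase, in electronic energy, above the separated molecules. Zero-point energy is the first term to join it, and the climb then comes out as a barrier of 16.0 kcal/mol at ωB97M-V/def2-TZVP//B3LYP-D3(BJ)/def2-SVP in the gas phase, in electronic energy with zero-point energy, above the separated molecules.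

Which value belongs to enthalpy? Enthalpy carries a barrier of 15.2 kcal/mol at ωB97M-V/def2-TZVP//B3LYP-D3(BJ)/def2-SVP in the gas phase, in enthalpy, above the separated molecules. The barrier, counted from the separated molecules, moves by 0.9 kcal/mol when enthalpy takes the place of electronic energy at B3LYP-D3(BJ)/def2-SVP in the gas phase: the two values count as about the same.

What happens on the step to free energy? Free energy carries a barrier of 30.2 kcal/mol at ωB97M-V/def2-TZVP//B3LYP-D3(BJ)/def2-SVP in the gas phase, in free energy (harmonic, 1 atm), above the separated molecules. The barrier, counted from the separated molecules, rises by 15.9 kcal/mol when free energy (harmonic, 1 atm) takes the place of electronic energy at B3LYP-D3(BJ)/def2-SVP in the gas phase.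

Does the treatment of the low modes matter for this free energy? The Grimme treatment gives a barrier of 30.3 kcal/mol at ωB97M-V/def2-TZVP//B3LYP-D3(BJ)/def2-SVP in the gas phase, in free energy (low modes after Grimme, 1 atm), above the separated molecules.

The standard state of a free energy is the reference pressure or concentration at which each molecule is taken, and for a dissolved species it is a fixed concentration. Every free energy up to here refers to a pressure. Referred to a concentration, the harmonic free energy gives a barrier of 28.3 kcal/mol at ωB97M-V/def2-TZVP//B3LYP-D3(BJ)/def2-SVP in the gas phase, in free energy (harmonic, 1 M), above the separated molecules. The low modes after Grimme, on the same reference, give a barrier of 28.4 kcal/mol at ωB97M-V/def2-TZVP//B3LYP-D3(BJ)/def2-SVP in the gas phase, in free energy (low modes after Grimme, 1 M), above the separated molecules.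

What remains is where the step leads. The step has a -22.5 kcal/mol reaction energy at ωB97M-V/def2-TZVP//B3LYP-D3(BJ)/def2-SVP in the gas phase, in electronic energy, between the minima at the two ends of the path. It also has a -17.5 kcal/mol reaction energy at B3LYP-D3(BJ)/def2-SVP in the gas phase, in electronic energy, between the minima at the two ends of the path.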